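The reactant end of the path holds two molecules, and every bond there stands as drawn on the left of this reaction: `Br[C:1]#[N+:6][O-:9].COC(=O)[CH:5]=[C:4](C)C>>COC(=O)[C@@H:5]1[O:9][N:6]=[C:1](Br)[C:4]1(C)C`. As drawn, from left to right, this step is a 1,3-dipolar cycloaddition of a nitrile oxide to an alkene. In the nitrile oxide `Br[C:1]#[N+:6][O-:9]`, C1 carries the bromine atom and is joined by a triple bond to N6, which bears a formal positive charge; N6 is bonded to O9, which bears a formal negative charge. In the alkene `COC(=O)[CH:5]=[C:4](C)C`, C4 carries two methyl groups, C5 carries one hydrogen atom and the ester group, and a double bond joins C4 to C5. The product `COC(=O)[C@@H:5]1[O:9][N:6]=[C:1](Br)[C:4]1(C)C` contains a five-membered ring made of C1, N6, O9, C5 and C4, with the bromine atom on C1, the two methyl groups on C4 and the ester group on C5. Two bonds form, C1-C4 and O9-C5, and each joins one end of the chain C1, N6, O9 to one carbon of the alkene. C4-C5 drops to a single bond. C1-N6 is drawn as a triple bond on the left and as a double bond on the right, and O9-N6 is drawn as a single bond on both sides.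

For what comes next, the charges are IAO charges and the bond orders are of Wiberg's kind, in the IAO basis. Unless something else is named, barriers are counted from the complex of the two partners and given in electronic energy, in the gas phase, at B3LYP-D3(BJ)/def2-SVP. The distances to follow along the path are C1-C4 and O9-C5. 25% into the stretch of the path in which the bonds change, the electronic energy at B3LYP-D3(BJ)/def2-SVP in the gas phase stands at 13.7 kcal/mol above the complex of the two partners; C1-C4 is 2.27 Å long (bond order 0.24), O9-C5 is 2.41 Å long (0.16). Where does the transition state lie? The transition state comes at 29% of the stretch of the path in which the bonds change. At this transition state the reacting atoms form a ring of five atoms, and the ester group on C5 is s-cis: its carbonyl oxygen lies on the same side of its bond to C5 as the double bond C4-C5. How high does the path stand there? The computed climb to it is a 13.9 kcal/mol barrier at B3LYP-D3(BJ)/def2-SVP in the gas phase, in electronic energy, above the complex of the two partners, with a 17.2 kcal/mol barrier at ωB97M-V/def2-TZVP//B3LYP-D3(BJ)/def2-SVP in the gas phase, in electronic energy, above the complex of the two partners beside it. How far have the bond changes come there? Judged by how far the bond changes have come at the transition state, 25% on average (under 40% early, over 60% late), the transition state is early; the per cent of the stretch says where it lies on the way, which is another measure. The path runs in one stage. Then C1-C4 and O9-C5 are read again. 74% into the stretch of the path in which the bonds change, the electronic energy at B3LYP-D3(BJ)/def2-SVP in the gas phase stands at 9.2 kcal/mol below the complex of the two partners; C1-C4 is 1.67 Å long (bond order 0.85), O9-C5 is 1.93 Å long (0.65). From the point at 74% of that stretch the energy has 27.3 kcal/mol yet to fall to the minimum at the product end of the path. The calculation gives a -36.5 kcal/mol reaction energy at B3LYP-D3(BJ)/def2-SVP in the gas phase, in electronic energy, between the minima at the two ends of the path. With the geometries unchanged, a better level, ωB97M-V/def2-TZVP, gives this step a reaction energy of -47.4 kcal/mol.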